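One bond has to be made and one broken in `C[C:2]#[N+:7][CH-:9][C:1](Br)=[C:4](C)[CH3:8]>>C/[CH:2]=[N:7]/[CH:9]=[C:1](/Br)[C:4](C)=[CH2:8]`: H8-C2 forms and H8-C8 breaks. The step drawn here, read from left to right, is a [1,6] shift of hydrogen from a methyl group, cis to the dipole on the far carbon of the vinyl group, to the nitrile carbon of a C-vinyl nitrile ylide, giving a 2-azatriene. As drawn, H8 starts on C8, one of the two methyl groups on C4, and ends on C2, the carbon that is joined to N7 and carries a methyl group of its own. Between those two carbons lies the chain of C4, C1, C9 and N7, with a bromine on C1 on both sides of the arrow. The chain is redrawn as well: C8-C4 rises to a double bond, C1-C9 rises to a double bond, C4-C1 drops to a single bond and C2-N7 drops from a triple to a double bond. In the reactant, N7 bears a formal positive charge and C9 a formal negative one, and the drawn product has neither.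

How high is the barrier to carrying H8 across that chain? What reaction energy stands beside it, and how far do both numbers differ from level to level? The saddle point and the minima on both sides were optimised at B3LYP-D3(BJ)/def2-SVP, and every other level here is a single point on those structures. For what comes next, unless something else is named, barriers are counted from the reactant at its lowest located minimum and given in electronic energy, in the gas phase, at B3LYP-D3(BJ)/def2-SVP.

For the passage of H8, the calculation finds an 11.2 kcal/mol barrier at B3LYP-D3(BJ)/def2-SVP in the gas phase, in electronic energy, above the reactant at its lowest located minimum. The step as a whole comes with a reaction energy of -20.2 kcal/mol at B3LYP-D3(BJ)/def2-SVP in the gas phase, in electronic energy, between the reactant and the product, each at its lowest located minimum.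

The next level carries the same functional name, on a basis set of its own. The single point there yields a 12.0 kcal/mol barrier at B3LYP/6-31G(d)//B3LYP-D3(BJ)/def2-SVP in the gas phase, in electronic energy, above the reactant at its lowest located minimum. Beside it stands a reaction energy of -22.3 kcal/mol at B3LYP/6-31G(d)//B3LYP-D3(BJ)/def2-SVP in the gas phase, in electronic energy, between the reactant and the product, each at its lowest located minimum. Going from B3LYP-D3(BJ)/def2-SVP to B3LYP/6-31G(d)//B3LYP-D3(BJ)/def2-SVP, in electronic energy in the gas phase, moves the barrier, counted from the reactant at its lowest located minimum, by 0.8 kcal/mol: the two values count as about the same.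

Three levels remain, each with a functional of its own on one common basis set. Which barrier does each return, and what reaction energy goes with it? The first of the three yields a 10.3 kcal/mol barrier at PBE0-D3(BJ)/def2-TZVP//B3LYP-D3(BJ)/def2-SVP in the gas phase, in electronic energy, above the reactant at its lowest located minimum. Its companion for the whole step is a reaction energy of -21.6 kcal/mol at PBE0-D3(BJ)/def2-TZVP//B3LYP-D3(BJ)/def2-SVP in the gas phase, in electronic energy, between the reactant and the product, each at its lowest located minimum. Going from B3LYP-D3(BJ)/def2-SVP to PBE0-D3(BJ)/def2-TZVP//B3LYP-D3(BJ)/def2-SVP, in electronic energy in the gas phase, moves the barrier, counted from the reactant at its lowest located minimum, by 0.9 kcal/mol: the two values count as about the same.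

The second of the three brings a 12.6 kcal/mol barrier at ωB97X-D/def2-TZVP//B3LYP-D3(BJ)/def2-SVP in the gas phase, in electronic energy, above the reactant at its lowest located minimum. For the whole step it brings a reaction energy of -24.1 kcal/mol at ωB97X-D/def2-TZVP//B3LYP-D3(BJ)/def2-SVP in the gas phase, in electronic energy, between the reactant and the product, each at its lowest located minimum. Going from B3LYP-D3(BJ)/def2-SVP to ωB97X-D/def2-TZVP//B3LYP-D3(BJ)/def2-SVP, in electronic energy in the gas phase, raises the barrier, counted from the reactant at its lowest located minimum, by 1.4 kcal/mol.

The third level closes the series with a 13.4 kcal/mol barrier at ωB97M-V/def2-TZVP//B3LYP-D3(BJ)/def2-SVP in the gas phase, in electronic energy, above the reactant at its lowest located minimum. For the whole step, the same single point has a reaction energy of -26.1 kcal/mol at ωB97M-V/def2-TZVP//B3LYP-D3(BJ)/def2-SVP in the gas phase, in electronic energy, between the reactant and the product, each at its lowest located minimum. Going from B3LYP-D3(BJ)/def2-SVP to ωB97M-V/def2-TZVP//B3LYP-D3(BJ)/def2-SVP, in electronic energy in the gas phase, raises the barrier, counted from the reactant at its lowest located minimum, by 2.2 kcal/mol.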